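Bonds to make in `CC[C:6]#[N+:8][N-:1]C.C[C:7]#[C:4]Br>>CC[c:6]1[n:8][n:1](C)[c:4](Br)[c:7]1C`: C6-C7 and N1-C4. As drawn, from left to right, this step is a 1,3-dipolar cycloaddition of a nitrile imine to an alkyne. On the left stands the nitrile imine `CC[C:6]#[N+:8][N-:1]C`: an ethyl group on C6, a triple bond C6-N8, and N8 with a formal plus charge, single-bonded to N1, which has a formal minus charge and a methyl group. Beside it stands the alkyne `C[C:7]#[C:4]Br`, with a triple bond C7-C4, a methyl group on C7 and a bromine on C4. The right side is one neutral molecule, `CC[c:6]1[n:8][n:1](C)[c:4](Br)[c:7]1C`, with a five-membered ring of C6, N8, N1, C4 and C7. C6-C7 is a new bond, joining the ethyl-bearing carbon to the methyl-bearing one. N1-C4 is a new bond as well, joining the methylated nitrogen to the bromine-bearing carbon. No bond is lost outright, but neither of the two triple bonds stays triple: written with alternating bonds, the ring has C6-N8 and C7-C4 as its double bonds. The formal charges on N8 and N1 are gone. By reaction energy is meant the difference between the separate, relaxed molecules of the two sides; one set of geometries, optimised at B3LYP-D3(BJ)/def2-SVP, serves both levels; the energies are electronic, in the gas phase. The reaction energy of this step is -113.4 kcal/mol at B3LYP-D3(BJ)/def2-SVP, -105.3 kcal/mol at B3LYP-D3(BJ)/def2-TZVP: the reaction energy shifts by +8.1 kcal/mol. For this class (384 counted steps), the shift has its median at +8.7 kcal/mol; +7.9 kcal/mol to +10.2 kcal/mol holds eight of ten; this step is among those counted and lies inside that span. For a further step in this class, the estimate of the reaction energy at B3LYP-D3(BJ)/def2-TZVP is the value at B3LYP-D3(BJ)/def2-SVP plus 8.7 kcal/mol; 1.5 kcal/mol is the margin, as far as that span reaches from the median; the margin tells how well the one level can stand in for the other in this class, not how accurate either is. For this step the rule yields -113.4 kcal/mol plus 8.7 kcal/mol, that is -104.7 kcal/mol; the value computed at B3LYP-D3(BJ)/def2-TZVP is -105.3 kcal/mol; the two values lie 0.6 kcal/mol apart, inside the margin.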